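`C[N:4]1[C:3](=[O:10])[C:8](=[O:9])[CH:1]=[C:5]1c1cccc(F)c1`

The reactant contains a five-membered ring with one nitrogen. N4 carries a methyl group and is bonded to C3 and C5. C3 bears the carbonyl oxygen O10 and is joined to C8, which bears a second carbonyl oxygen, O9. C8 is bonded to C1, the only ring carbon with a hydrogen, and C1 is double-bonded to C5, which carries a fluorine-substituted phenyl ring. The step as drawn is `C[N:4]1[C:3](=[O:10])[C:8](=[O:9])[CH:1]=[C:5]1c1cccc(F)c1>>C/[N:4]=[C:5](\c1cccc(F)c1)[CH:1]=[C:8]=[O:9].[C-:3]#[O+:10]`. As drawn, from left to right, this step is a loss of carbon monoxide from a pyrrole-2,3-dione to an imidoylketene. N4-C3 and C3-C8 break, so C3 leaves with O10 as carbon monoxide. The four remaining ring atoms open into a chain. In that chain N4-C5 rises to a double bond, C1-C5 drops to a single bond and C8-C1 rises to a double bond.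

From these structures one would expect two sigma bonds to loosen in one transition state. The forecaster reasoned that the leaving fragment would gain its strong triple bond only late. It thought the electron-poor adjacent dicarbonyl should help. It expected conjugation with the aryl ring and the nitrogen lone pair to stabilize the developing imine and ketene. For the overall energy, the forecaster reasoned that two sigma bonds would be traded for the imine pi bond and the extra bond order of carbon monoxide. It thought ketenes and free carbon monoxide were not strongly bound products, but it was mistaken about carbon monoxide, whose triple bond is exceptionally strong. It expected the step to be uphill on the electronic surface.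

How high is the climb? The level is ωB97M-V/def2-TZVP//B3LYP-D3(BJ)/def2-SVP in the gas phase and the energies are given in electronic energy, unless something else is named; a barrier is counted from the reactant at its lowest located minimum. For this step the calculation gives a 43.1 kcal/mol barrier in electronic energy above the reactant at its lowest located minimum at ωB97M-V/def2-TZVP//B3LYP-D3(BJ)/def2-SVP in the gas phase. On the height of the climb, the blind forecast of 33.0 kcal/mol for the barrier in electronic energy above the reactant at its lowest located minimum at ωB97M-V/def2-TZVP//B3LYP-D3(BJ)/def2-SVP in the gas phase was 10.1 kcal/mol too low.

From where is that climb counted? A second starting point gives a 43.1 kcal/mol barrier in electronic energy above the minimum at the reactant end of the path at ωB97M-V/def2-TZVP//B3LYP-D3(BJ)/def2-SVP in the gas phase.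

The same geometries can also be taken to other levels. The barrier in electronic energy above the reactant at its lowest located minimum in the gas phase, always with the saddle point and the minima on both sides as optimised at B3LYP-D3(BJ)/def2-SVP, comes to 45.1 kcal/mol at B3LYP-D3(BJ)/def2-SVP, 43.2 kcal/mol at B3LYP/6-31G(d), 43.0 kcal/mol at B3LYP-D3(BJ)/6-31G(d), 46.5 kcal/mol at ωB97X-D/6-311+G(d,p) and 43.1 kcal/mol at ωB97M-V/def2-TZVP. Three of these levels can be read as shifts against the level of the geometries themselves. For the first, set against B3LYP-D3(BJ)/def2-SVP, B3LYP/6-31G(d)//B3LYP-D3(BJ)/def2-SVP lowers the barrier, counted from the reactant at its lowest located minimum, by 1.9 kcal/mol, both in electronic energy in the gas phase. For the second, set against B3LYP-D3(BJ)/def2-SVP, B3LYP-D3(BJ)/6-31G(d)//B3LYP-D3(BJ)/def2-SVP lowers the barrier, counted from the reactant at its lowest located minimum, by 2.1 kcal/mol, both in electronic energy in the gas phase. For the third, set against B3LYP-D3(BJ)/def2-SVP, ωB97X-D/6-311+G(d,p)//B3LYP-D3(BJ)/def2-SVP raises the barrier, counted from the reactant at its lowest located minimum, by 1.4 kcal/mol, both in electronic energy in the gas phase.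

The surrounding medium comes last, through four continuum treatments. Going from the gas phase to a conductor-like polarizable continuum model of toluene at B3LYP-D3(BJ)/def2-SVP, in electronic energy, raises the barrier, counted from the reactant at its lowest located minimum, by 2.9 kcal/mol. Going from the gas phase to the SMD (solvation model based on density) continuum model of toluene at B3LYP-D3(BJ)/def2-SVP, in electronic energy, raises the barrier, counted from the reactant at its lowest located minimum, by 4.6 kcal/mol. Going from the gas phase to a conductor-like polarizable continuum model of acetonitrile at B3LYP-D3(BJ)/def2-SVP, in electronic energy, raises the barrier, counted from the reactant at its lowest located minimum, by 5.3 kcal/mol. Going from the gas phase to the SMD (solvation model based on density) continuum model of acetonitrile at B3LYP-D3(BJ)/def2-SVP, in electronic energy, raises the barrier, counted from the reactant at its lowest located minimum, by 7.0 kcal/mol.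

What remains is where the step leads. The path ends with a reaction energy of 28.7 kcal/mol in electronic energy between the minima at the two ends of the path at ωB97M-V/def2-TZVP//B3LYP-D3(BJ)/def2-SVP in the gas phase. The calculation also has a reaction energy of 30.5 kcal/mol in electronic energy between the separate, relaxed molecules of the two sides at ωB97M-V/def2-TZVP//B3LYP-D3(BJ)/def2-SVP in the gas phase. The geometries' own treatment yields a reaction energy of 37.8 kcal/mol in electronic energy between the minima at the two ends of the path at B3LYP-D3(BJ)/def2-SVP in the gas phase. The blind forecast of 8.0 kcal/mol for the reaction energy in electronic energy between the separate, relaxed molecules of the two sides at ωB97M-V/def2-TZVP//B3LYP-D3(BJ)/def2-SVP in the gas phase was 22.5 kcal/mol too low.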